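Which bonds change when the trimethylsilyl group of this furyl ketone ends up on oxygen, and how high is the barrier?

In `C[Si:6](C)(C)[CH2:2][C:8](c1ccco1)=[O:4]>>C[Si:6](C)(C)[O:4][C:8](c1ccco1)=[CH2:2]`, the silicon atom Si6 carries three methyl groups and, on the left-hand side, is bonded to the methylene carbon C2. C2 bears two hydrogens and is joined to the carbonyl carbon C8, and C8 carries the carbonyl oxygen O4 and a furan ring, attached through the ring carbon next to the ring oxygen. As drawn, from left to right, this step is a 1,3-shift of a silyl group from carbon to oxygen.

Take the reactant atom by atom. The reacting atoms form a chain: Si6 on C2, C2 on C8, C8 on O4. Si6 and O4 stand at the two ends of that chain, with no bond between them on the left. O4 has one neighbour, C8, joined by a double bond, and the link between C2 and C8 is drawn single. The furan ring is a five-membered ring with one oxygen and two double bonds, and it is drawn the same on both sides of the arrow. The three methyl groups stay on Si6 on both sides. The two structures are isomers, and neither carries a formal charge.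

Four bonds take part. Si6-O4 forms and Si6-C2 breaks. C2-C8 rises to a double bond, and C8-O4 drops to a single bond. The product, `[CH2:2]=[C:8]([O:4][Si:6](C)(C)C)c1ccco1`, is a silyl enol ether: what is new is the bond from O4 to silicon, so that O4 now bears Si6 and C8, and a terminal methylene C2 doubly bonded to C8.

Counted from the reactant at its lowest located minimum; in this class one molecule passes through the saddle point; all at B3LYP-D3(BJ)/def2-SVP in the gas phase, the geometries and harmonic frequencies too. Zero-point energy is what a molecule's vibrations keep at absolute zero; a barrier takes in its change from starting point to saddle point. The barrier goes from 34.8 kcal/mol in electronic energy to 33.7 kcal/mol with zero-point energy: by -1.1 kcal/mol. In the 135 reactions counted for this class the median correction is -1.0 kcal/mol, four in five from -1.2 kcal/mol to -0.8 kcal/mol. A margin of 0.2 kcal/mol around the electronic barrier less 1.0 kcal/mol took in at least four in five of these reactions: keep it for a further reaction. Here: 34.8 kcal/mol less 1.0 kcal/mol leaves 33.8 kcal/mol, against 33.7 kcal/mol computed: 0.1 kcal/mol apart, inside the margin.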